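Let us put the step on the board: `c1(ccc(C(C)(C)C)c(N(C(=O)Nc2cnccc2)C[CH:7]=[CH2:3])[c:2]1)C#N>>[CH2:3]1[c:2]2c(c(C(C)(C)C)ccc2C#N)N(C(Nc2cnccc2)=O)C[CH:7]1`. We begin with the bonds. C3-C2 forms, C3-C7 drops to a single bond, and no drawn bond breaks. In the reactant, C2 is the ring carbon with the unpaired electron, while C7 and C3 are the two alkene carbons of the allyl group, with C3 as its terminal methylene. In the product, C7 carries the unpaired electron. What happens here is a closure of a six-membered ring by an aryl radical on an allyl group.

Now we look at what sits around the reacting atoms. C2 has the carbon with the cyano group on one side and the carbon with the nitrogen on the other. That nitrogen holds the allyl group and also a carbonyl group, which continues to a second nitrogen and a pyridine ring. Next to the nitrogen-bearing carbon stands the carbon with the tert-butyl group.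

So we have two questions for the transition state. How far apart are C3 and C2 there? And how long is C3-C7 in that structure? The optimised structure has C3-C2 at 2.38 Å in the transition state, alongside a C3-C7 distance of 1.34 Å at the transition state. For the alkene bond of the reactant, the computation shows C3-C7 at 1.32 Å at the reactant end of the path. On the ring-closed side, we read a C3-C2 distance of 1.51 Å at the path's product end and a C3-C7 distance of 1.49 Å at the end of the path.

How high is the barrier to this closure? For the energies, values are gas-phase electronic energy, measured from the reactant-side minimum. OrbMol v2 (a neural network potential) supplied both geometries and energies. The closure has a barrier that comes to 1.7 kcal/mol. And how do the two sides compare in energy? On the board goes a -42.2 kcal/mol reaction energy from the first minimum to the last. One initial conformer stands behind the barrier. The potential stands in for ωB97M-V in def2-TZVPD.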